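`C[SiH2:5][CH2:6]/[CH:1]=[CH:3]/c1ccc(F)cc1>>C[SiH2:5][C@H:3](c1ccc(F)cc1)[CH:1]=[CH2:6]`

`C[Si](C)(C)O/[CH:3]=[CH:1]/[CH2:6][SiH2:5]C>>C[Si](C)(C)O[C@@H:3]([SiH2:5]C)[CH:1]=[CH2:6]`

Read from left to right, both reactions drawn here are of one class: each is a 1,3-silyl shift of an allylsilane.

Both reactions share the same reacting core. A silicon atom, Si5, carries one methyl group and two hydrogens and is bonded to the methylene carbon C6. C6 is joined to C1, and C1 is joined by a double bond to C3, giving a three-carbon chain with silicon on one end. In both reactions Si5-C3 forms and Si5-C6 breaks, so the silicon ends up on the opposite end of that chain. C6-C1 rises to a double bond and C1-C3 drops to a single bond.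

The one group that is changed sits on C3, an atom that gains a bond. In the 4-fluorophenyl member, C3 carries a benzene ring with a fluorine on the ring carbon opposite the point of attachment. In the trimethylsiloxy member, C3 carries an oxygen, and that oxygen is bonded to a second silicon bearing three methyl groups. In each product, C3 carries Si5, one hydrogen, the changed group and a vinyl group made of C1 and C6. That gives a terminal double bond and a stereocentre at C3, drawn as a single configuration.

Which barrier is the lower is said only for gaps over 1.0 kcal/mol; both kinds of energy are asked on one set of geometries, optimised at B3LYP-D3(BJ)/def2-SVP, with the harmonic frequencies from there; the barriers are told at B3LYP-D3(BJ)/def2-SVP, in the gas phase, all of them; either member's barrier starts from the reactant at its lowest located minimum; a zero-point-corrected energy holds the electronic energy and the zero-point energy of the harmonic vibrations.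

In electronic energy the calculation gives 47.9 kcal/mol for the 4-fluorophenyl member and 56.8 kcal/mol for the trimethylsiloxy member; between the two lies a gap of 8.9 kcal/mol, the 4-fluorophenyl member being the lower.

In the zero-point-corrected energy the barrier is 46.7 kcal/mol for the 4-fluorophenyl member and 55.5 kcal/mol for the trimethylsiloxy member: the 4-fluorophenyl member has the lower one, by 8.8 kcal/mol.

With the change of the kind of energy the 4-fluorophenyl member's barrier moves by -1.2 kcal/mol and the trimethylsiloxy member's by -1.3 kcal/mol: the gap (the trimethylsiloxy member's barrier less the 4-fluorophenyl member's) goes from +8.9 kcal/mol to +8.8 kcal/mol and so moves by 0.1 kcal/mol.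

Across 245 counted pairs of 186 reactions in this class, the same change of the kind of energy moves a barrier by 1.0 kcal/mol in the median and a pair's gap by 0.1 kcal/mol, sizes without sign; eight of ten gaps move by 0.2 kcal/mol or less; of the 158 pairs whose gap is called in electronic energy, the order is kept in the zero-point-corrected energy by 152, turned round by none and too close to call for 6; the count holds this pair too.

As for a further pair of this class, the gap in electronic energy carries over to the zero-point-corrected energy as it is, within 0.2 kcal/mol in eight cases of ten; the barriers themselves move at least twice as far: 1.0 kcal/mol in the median against 0.1 kcal/mol; none of these numbers says how accurate the harmonic treatment is.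

Worked on this pair: a move of 0.1 kcal/mol, within the 0.2 kcal/mol that eight of ten keep; and the order stands: the lower barrier is the 4-fluorophenyl member's in electronic energy and in the zero-point-corrected energy.

How often such an estimate holds was counted on some computed cases of the class; for further cases it may hold less often.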